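The question is how `CC(C)OC1CC(=O)C1` comes apart into `C=COC(C)C` and `C=C=O` along its computed path.

With labels the reactant is `CC(C)O[C@@H:4]1[CH2:6][C:8](=O)[CH2:5]1`. The molecule is a ketone with a four-membered ring, and an isopropoxy group is its one substituent. The isopropoxy oxygen sits on C4, which also carries one hydrogen. C8 is the carbonyl carbon and bears no other group. C5 and C6 are the two methylene carbons, and each of them is bonded to both C4 and C8. C4 and C8 are the two ring atoms with no bond between them. The isopropyl part of the substituent stands on the oxygen and has no bond on the list of those that change.

Comparing the two sides of the reaction, two ring bonds break: C6-C4 and C5-C8. These two bonds share no atom. The other two ring bonds are kept, and each rises to a double bond: C6-C8 and C4-C5. The carbonyl oxygen stays on C8, and the isopropoxy oxygen stays on C4. In the drawn products, C4 is the oxygen-bearing carbon of the new double bond and C5 is its methylene end, while C8 is the central carbon of the ketene and C6 is its methylene end.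

As drawn, from left to right, this step is a [2+2] cycloreversion of a cyclobutanone to a ketene and an alkene.

The structures leave several questions open. Where on the path does the transition state lie? How high is it? Do the two ring bonds change together, or one after the other? How much energy separates the two ends of the path? Each is taken in turn, from the reactant end to the product end.

The answers rest on two conventions. What follows is electronic energy at B3LYP-D3(BJ)/def2-SVP in the gas phase wherever nothing else is named, with each barrier counted from the minimum at the reactant end of the path. The bond orders are of Wiberg's kind, in the IAO basis and the charges are IAO charges.

The place to begin is the stretch of the path in which the bonds change, and the quantities to read there are the length and the bond order of each breaking ring bond. In the calculated path, at 50% of the stretch of the path in which the bonds change the electronic energy at B3LYP-D3(BJ)/def2-SVP in the gas phase is 37.6 kcal/mol above the minimum at the reactant end of the path, with C6-C4 at 2.58 Å (bond order 0.31), C5-C8 at 1.63 Å (0.77).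

The next thing to locate is the top of the climb. The transition state comes at 56% of the stretch of the path in which the bonds change, and judged by how far the bond changes have come, the transition state is central. For that saddle point the calculation gives a barrier of 37.8 kcal/mol in electronic energy above the minimum at the reactant end of the path at B3LYP-D3(BJ)/def2-SVP in the gas phase, and next to it a barrier of 43.8 kcal/mol in electronic energy above the minimum at the reactant end of the path at ωB97M-V/def2-TZVP//B3LYP-D3(BJ)/def2-SVP in the gas phase.

That leaves the sequence of the two ring bonds. Along the path C5-C8 lags behind C6-C4. C6-C4 is half changed at 36% of the stretch of the path in which the bonds change, and C5-C8 is half changed at 69% of that stretch. The path runs in one stage.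

Past the saddle point, the same two ring bonds are again what to look at. At 97% of the stretch of the path in which the bonds change the electronic energy at B3LYP-D3(BJ)/def2-SVP in the gas phase is 26.2 kcal/mol above the minimum at the reactant end of the path, with C6-C4 at 2.99 Å (bond order 0.01), C5-C8 at 2.41 Å (0.11). The point at 97% of that stretch is not the path's end: its energy stands 7.5 kcal/mol above the minimum at the product end of the path. The computed step carries an 18.7 kcal/mol reaction energy in electronic energy between the minima at the two ends of the path at B3LYP-D3(BJ)/def2-SVP in the gas phase.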